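`C[B:6](C)[C@H:5]1[CH:4]=[CH:2][CH:1]=[C:7]1Br`

Before anything else, look at what stands at the reacting atoms. Boron, B6, carries two methyl groups and sits on the ring carbon C5, which also bears one hydrogen. Right next to C5 stands C7, which bears a bromine atom and no hydrogen. Put the reaction on the board: `C[B:6](C)[C@H:5]1[CH:4]=[CH:2][CH:1]=[C:7]1Br>>C[B:6](C)[C@@:7]1(Br)[CH:5]=[CH:4][CH:2]=[CH:1]1`. As drawn, from left to right, this step is a [1,5]-sigmatropic shift of a boryl group around a cyclopentadiene ring.

Now read the reactant with me. What is the ring? Five carbon atoms, in the sequence C5, C4, C2, C1, C7, with C7 joined back to C5. Where are its double bonds? One joins C4 and C2, the other joins C1 and C7. C5 is the one ring carbon with no double bond. C4, C2 and C1 each carry one hydrogen. Neither side of the arrow shows a formal charge.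

Which bonds change? Start at boron: B6-C5 breaks and B6-C7 forms. Boron has three bonds on both sides of the arrow, two to methyl carbons and one to a ring carbon. What happens inside the ring? C7-C1 drops to a single bond, and C2-C4 drops to a single bond. C5-C4 rises to a double bond, and C1-C2 rises to a double bond.

And what do the reacting atoms bear in the product? C7 now carries both boron and bromine and is the one ring carbon with no double bond. C5 keeps its hydrogen as its one substituent.

Counted from the reactant at its lowest located minimum: electronic energies, gas phase, geometries from B3LYP-D3(BJ)/def2-SVP throughout. -0.7 kcal/mol: by so much this step's barrier moves from B3LYP-D3(BJ)/def2-SVP, 9.7 kcal/mol, to ωB97M-V/def2-TZVP, 9.0 kcal/mol. Among the 46 steps of its class computed alike the median move is -1.2 kcal/mol; between -2.3 kcal/mol and -0.5 kcal/mol lie eight of ten: this step lies inside that span. In eight of ten or more of these steps the class's median, added to the barrier at B3LYP-D3(BJ)/def2-SVP, gave the barrier at ωB97M-V/def2-TZVP to within 1.1 kcal/mol: on a next step of the class computed alike allow for that much. For this step the sum is 8.5 kcal/mol and the barrier at ωB97M-V/def2-TZVP 9.0 kcal/mol: 0.5 kcal/mol apart, within the allowance; with nothing added the two barriers lie 0.7 kcal/mol apart; this step is one of the 46 steps counted.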